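What could the forecaster see, and what was hidden from it? It had the drawn structures, the list of bonds that change, and the method; it had no energy, no length and no bond order. The structures are these: partner A is `[CH2:9]=[CH:4]/[CH:7]=[CH:1]\Cl`, which bears C1, C4, C7 and C9, and partner B is `O=C1C=CC(=O)[C:8](Cl)=[CH:6]1`, which bears C6 and C8. Partner A is a chain of four carbons with a chlorine on C1. Partner B is a six-membered ring with two carbonyl groups and a chlorine on C8. The new bonds are C1-C6 and C9-C8, so a second six-membered ring is joined to the one that partner B brings along.

From this the forecaster reasoned that both carbons of the reacting double bond of partner B are conjugated to carbonyl groups, and it reasoned that the chlorine on C8 withdraws further. It therefore expected partner A to give electrons and the barrier to stay moderate. The chlorine on C1 and the endo arrangement were expected to add something to the cost. On the geometry, the forecaster argued that C8 bears the chlorine and becomes a carbon with four substituents. The approach of C9 to C8 should therefore be the harder one, and that contact was expected to be the longer of the two. C6 was thought to be more open, so the forecaster expected C1-C6 to be the tighter contact. With such lengths the forecaster judged that the transition state would lie midway along the path.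

What has to be known to begin with? The geometry of the saddle point, where the reacting atoms form a ring of six atoms in the endo shape. The optimised structure has C9-C8 at 2.33 Å at the transition state. On this contact, the forecast of 2.50 Å for C9-C8 was 0.17 Å too long. The other contact appears with C1-C6 at 2.13 Å. The forecast of 2.25 Å for C1-C6 was 0.12 Å too long, which counts as a hit.

How high is the climb? A convention is needed before any energy can be read: barriers are counted from the separated molecules; unless something else is named they are given in electronic energy, in the gas phase, at B3LYP-D3(BJ)/def2-SVP. The cost can be split between the two molecules and their mutual attraction, and in the calculation the 27.5 kcal/mol of electronic energy to distort partner A, the 12.2 kcal/mol of electronic energy to distort partner B and the electronic interaction energy of -26.0 kcal/mol between them add up to the barrier of 13.7 kcal/mol in electronic energy above the separated molecules at B3LYP-D3(BJ)/def2-SVP in the gas phase. As to that height, the blind forecast of 16.0 kcal/mol for the barrier in electronic energy above the separated molecules at B3LYP-D3(BJ)/def2-SVP in the gas phase was 2.3 kcal/mol too high.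

Where along the path does the saddle point stand? That calls for a measure of bonding, and here by bond order is meant the Wiberg bond order in the IAO basis, by charge the IAO charge. Counted in that way, C9-C8 stands at 31% of its change in bond order at the transition state, and C1-C6 stands at 43% of its change in bond order. For the pair, the two forming bonds have made 37% of their change in bond order on average. Concerning the place of the saddle point, the blind forecast that the transition state would be central does not hold: this is an early transition state. On the same geometries the more reliable ωB97M-V/def2-TZVP gives this step a barrier of 21.2 kcal/mol.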